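`C[C:6]1(C)[S:7][CH:3]=[CH:4][CH:2]=[C:9]1c1ccc(Br)cc1`

Reading the drawing for my notes: C6 carries two methyl groups and is bonded to S7, and its ring neighbour C9 carries a para-bromophenyl group. The reaction as drawn is `C[C:6]1(C)[S:7][CH:3]=[CH:4][CH:2]=[C:9]1c1ccc(Br)cc1>>C[C:6](C)=[C:9](c1ccc(Br)cc1)/[CH:2]=[CH:4]\[CH:3]=[S:7]`. The step drawn here, read from left to right, is a six-electron ring opening of a 2H-thiopyran, in which the bond from sulfur to the saturated ring carbon breaks, to an open-chain thiocarbonyl compound with a cis middle double bond.

Start on the left. The reactant has a six-membered ring made of S7, C3, C4, C2, C9 and C6, which is one sulfur and five carbons. S7 has two ring partners, C6 and C3, both joined to it by single bonds. C3-C4 and C2-C9 are the ring's two double bonds, and the single bond C2-C4 links them. C2, C3 and C4 each bear one hydrogen, and C9 bears none.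

Now the right. The product has an open backbone running C6, C9, C2, C4, C3, S7, with S7 at one end and C6 at the other. S7 now has one partner, C3, and that carbon keeps its hydrogen as the end of a thioaldehyde. C6 has three partners: the two methyl carbons and C9.

Bond by bond, S7-C6 breaks, and it is the one connection lost. No new connection appears between atoms that were unbonded in the reactant. S7-C3 rises to a double bond. C6-C9 rises to a double bond. C2-C4 rises to a double bond. C9-C2 drops to a single bond. C4-C3 drops to a single bond.

All energies are electronic energies in the gas phase; by reaction energy is meant the difference between the reactant and the product, each at its lowest located minimum; the geometries come from B3LYP-D3(BJ)/def2-SVP and stay the same at both levels. This step's reaction energy is 17.8 kcal/mol at M06-2X/def2-TZVP and 19.2 kcal/mol at ωB97M-V/def2-TZVP; the shift is +1.4 kcal/mol. Over 290 counted steps of this class, shifts run from +0.8 kcal/mol to +1.7 kcal/mol in eight cases of ten, with a median of +1.4 kcal/mol; among those counted, this step lies inside that span. For a further step in this class, add 1.4 kcal/mol to the value at M06-2X/def2-TZVP, and the result estimates its reaction energy at ωB97M-V/def2-TZVP, allowing 0.6 kcal/mol, that span's farthest reach from its median; such a margin covers the move from one level to the other and says nothing of the error left at the second. On this step 17.8 kcal/mol plus 1.4 kcal/mol gives 19.2 kcal/mol, which is the value computed at ωB97M-V/def2-TZVP to the tenth.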